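`CO[C:2]1=[C:6](C)[C@@H:9]2[CH:7]=[CH:1][C@@:8]1(C)[O:10][C:11]2=O>>CO[c:2]1[c:8](C)[cH:1][cH:7][cH:9][c:6]1C.O=[C:11]=[O:10]`

`CO[C:2]1=[C:6](C)[C@H:9]2[C:11](=O)[O:10][C@:8]1(C(F)(F)F)[CH:1]=[CH:7]2>>O=[C:11]=[O:10].CO[c:2]1[c:8](C(F)(F)F)[cH:1][cH:7][cH:9][c:6]1C`

Each of the two reactions drawn here, read from left to right, is a retro-Diels-Alder loss of carbon dioxide from the bicyclic adduct of a 2-pyrone and an alkyne.

The methyl member and the trifluoromethyl member share one bicyclic skeleton, with C8 and C9 as its bridgeheads. Three bridges link these two atoms: C2 and C6, joined by a double bond; C1 and C7, also joined by a double bond; and O10 and C11, with O10 bonded to C8 and the carbonyl carbon C11 bonded to C9. The all-carbon ring of the skeleton has six members, and a lactone group forms the third bridge. In both reactants, C2 carries a methoxy group, C6 a methyl group and C9 a hydrogen. Two bonds break in both reactions, C9-C11 and C8-O10, and neither reaction joins atoms that were apart. O10-C11 rises to a double bond, and C11 departs with O10 and its carbonyl oxygen as carbon dioxide. The six carbons of the ring remain as a benzene ring, with the methoxy group on C2 between C6 and C8. The one changed group stands directly on C8, an atom that loses a bond: a methyl group in the methyl member, a trifluoromethyl group in the trifluoromethyl member. The arene from the methyl member thus has methyl groups on C6 and C8, and the arene from the trifluoromethyl member has a methyl group on C6 and a trifluoromethyl group on C8.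

No lower barrier is named where the two lie within 1.0 kcal/mol; all barriers here are electronic energies from one level, B3LYP-D3(BJ)/def2-SVP; the zero of both barriers is the reactant at its lowest located minimum; no structure is optimised anew in the solvent model: the geometries are the gas-phase ones. In the gas phase, the methyl member has a barrier of 11.9 kcal/mol and the trifluoromethyl member one of 15.4 kcal/mol; the methyl member's is the lower by 3.5 kcal/mol. In a conductor-like polarizable continuum model of acetonitrile the calculation gives 10.1 kcal/mol for the methyl member and 14.4 kcal/mol for the trifluoromethyl member; the methyl member's is the lower by 4.3 kcal/mol. Going from the gas phase to the conductor-like model of acetonitrile, the barrier of the methyl member moves by -1.8 kcal/mol, that of the trifluoromethyl member by -1.0 kcal/mol; the gap between the two, counted as the trifluoromethyl member's barrier less the methyl member's, changes from +3.5 kcal/mol to +4.3 kcal/mol, by 0.8 kcal/mol. Over 329 counted pairs, made of 247 reactions of this class, a single barrier moves by a median of 1.0 kcal/mol, the gap of a pair by a median of 0.4 kcal/mol, signs left aside; eight of ten gaps stay within 0.7 kcal/mol; of the 129 pairs whose gap is called in the gas phase, the order in the conductor-like model of acetonitrile is the same in 109, the reverse in none and too close to call in 20; this pair is one of those counted. With a further pair of the class in view, the gap in the conductor-like model of acetonitrile is usually found within 0.7 kcal/mol of the gap in the gas phase; the barriers themselves move at least twice as far: 1.0 kcal/mol in the median against 0.4 kcal/mol; these numbers leave aside how near the continuum model comes to the truth. Here the gap moves by 0.8 kcal/mol, which is beyond the allowance of 0.7 kcal/mol; the pair's order holds: the methyl member has the lower barrier in the gas phase and in the conductor-like model of acetonitrile.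

How often such an estimate holds was counted on some computed cases of the class; for further cases it may hold less often.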